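Start with what hangs on the carbons that react. In `CC(C)[C:5](C)=[C:9]=O` the outer ketene carbon C5 carries a methyl group and an isopropyl group, and the branching carbon of that isopropyl group stands directly on C5, with two methyls and a hydrogen of its own. In `CO[C:7](C)=[C:2]=O` the outer ketene carbon C7 carries a methyl group and a methoxy group, so an oxygen stands directly on C7, and that oxygen has its own methyl. Neither outer carbon has a hydrogen on it. The inner ketene carbons, C9 and C2, each carry only the ketene oxygen besides their double bond to C5 and C7 respectively.

The whole change as drawn is `CC(C)[C:5](C)=[C:9]=O.CO[C:7](C)=[C:2]=O>>CO[C@:7]1(C)[C:9](=O)[C@:5](C)(C(C)C)[C:2]1=O`. As drawn, from left to right, this step is a [2+2] cycloaddition of two ketenes to a cyclobutane-1,3-dione.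

Follow the labels through to the product, `CO[C@:7]1(C)[C:9](=O)[C@:5](C)(C(C)C)[C:2]1=O`. The bond C5-C2 forms, tying the carbon with the isopropyl group to the inner carbon of the ketene with the methoxy group. The bond C9-C7 forms, tying the carbon with the methoxy group to the inner carbon of the ketene with the isopropyl group. C5-C9 drops to a single bond, and C7-C2 drops to a single bond. No bond breaks outright: the two carbons of each ketene stay joined, and the carbon-oxygen double bonds at C9 and C2 come through as the two ketones of the product.

Going round the product, the ring runs C7, C9, C5, C2 and back to C7, four carbons in all. C9 and C2 are each bonded to both C5 and C7. C5 now bears its methyl and isopropyl groups plus two ring carbons, and C7 bears its methyl and methoxy groups plus two ring carbons. Both of these centres are drawn with a defined handedness.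

How far a bond has come means the share that it has made of its change in Wiberg bond order between the path's two ends; energies are electronic, at B3LYP-D3(BJ)/def2-SVP, in the gas phase, counted from the complex of the two partners. This step's barrier is 13.1 kcal/mol and its reaction energy -29.3 kcal/mol. The saddle point has C5-C2 at 1.92 Å (bond order 0.47) and C9-C7 at 2.87 Å (bond order 0.04). On the mean the two forming bonds have come 28% of their way at the saddle point; the 68 steps of its class computed alike show a median of 39%, eight of ten between 29% and 47%: this step lies at the lower edge of that span. Cut in two at their median reaction energy, -27.8 kcal/mol, these steps part so: the more downhill half has its saddle points at a median of 33%, the other half at 43%: in this class the bonds have come less far at the saddle points of the more downhill steps; this step is of the more downhill half. Its class beside two others computed alike, in the order of their median reaction energies; each gives that median and the median of how far the bonds have come at the saddle points: 223 steps of the kind a 1,3-dipolar cycloaddition of a nitrone to an alkyne: -43.3 kcal/mol, 31%; this step's own class, 68 steps: -27.8 kcal/mol, 39%; 54 steps of the kind an ester pyrolysis (syn elimination of an acid from a carboxylic or carbonic ester): +9.6 kcal/mol, 53%. In 99 of every 100 steps of this step's class the bond that stands in C5-C2's place is further along at the saddle point than the one in C9-C7's, in 1 the other way round; in 0 the two are level or no call can be made; in this step C5-C2 is the further along.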